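`C1CC1[N+:2](=[CH2:6])[O-:4].C/[CH:1]=[CH:5]/C`

Good morning, everyone. Take a pencil and trace a ring of five atoms with me: C6, N2, O4, C5, C1, and back to C6. This is the ring in which the bonds change today. Here is the reaction as drawn, with those labels on it: `C1CC1[N+:2](=[CH2:6])[O-:4].C/[CH:1]=[CH:5]/C>>C[C@@H:1]1[CH2:6][N:2](C2CC2)[O:4][C@H:5]1C`. As drawn, from left to right, this step is a 1,3-dipolar cycloaddition of a nitrone to an alkene.

Read the left side with me. In the nitrone, N2 carries a positive formal charge and O4 a negative one, N2 is double-bonded to the methylene end C6, and N2 also bears a three-membered carbon ring. In the alkene, C1 and C5 are joined by a double bond, and each of them carries a methyl group. On the right side you find a saturated ring of five atoms holding one nitrogen and one oxygen side by side, with the three-membered ring on N2 and the methyl groups on C1 and C5.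

Now count what has to happen. Two new bonds form, C6-C1 and O4-C5. C1-C5 drops to a single bond. C6-N2 drops to a single bond as well. The formal charges on N2 and O4 are gone on the right side.

You have the structures, so now walk the path from left to right, with nothing but those atoms in mind. Two conventions come along: unless something else is named, barriers are counted from the complex of the two partners and given in electronic energy, in the gas phase, at B3LYP-D3(BJ)/def2-SVP, and for the bonds, by bond order is meant the Wiberg bond order in the IAO basis, by charge the IAO charge.

Watch C6 and C1, then O4 and C5. At 3% of the stretch of the path in which the bonds change, the electronic energy at B3LYP-D3(BJ)/def2-SVP in the gas phase is 5.1 kcal/mol above the complex of the two partners, with C6-C1 at 2.72 Å (bond order 0.05), O4-C5 at 2.58 Å (0.05).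

Where does the transition state lie? The transition state is reached at 48% of the stretch of the path in which the bonds change, and judged by how far the bond changes have come, the transition state is early. How high is the climb to it? The calculation finds a barrier of 15.3 kcal/mol at B3LYP-D3(BJ)/def2-SVP in the gas phase, in electronic energy, above the complex of the two partners. Beside it stands a barrier of 19.0 kcal/mol at ωB97M-V/def2-TZVP//B3LYP-D3(BJ)/def2-SVP in the gas phase, in electronic energy, above the complex of the two partners. The path has a single stage.

And what do C6-C1 and O4-C5 look like on the far side of the top? At 75% of the stretch of the path in which the bonds change, the electronic energy at B3LYP-D3(BJ)/def2-SVP in the gas phase is 3.8 kcal/mol above the complex of the two partners, with C6-C1 at 1.74 Å (bond order 0.82), O4-C5 at 1.93 Å (0.62). The path goes on beyond the point at 75% of that stretch: the energy there is still 24.5 kcal/mol above the minimum at the product end of the path. For the step as a whole, the calculation gives a reaction energy of -20.7 kcal/mol at B3LYP-D3(BJ)/def2-SVP in the gas phase, in electronic energy, between the minima at the two ends of the path.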